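The forecaster could see the two drawn structures, the list of bonds that change, and the method to be used; no energy, no length and no bond order from the calculation was in view. The starting material is `C[c:1]1[nH][cH:2][c:6](N)[c:9]1O`, a five-membered ring with one nitrogen. C1 carries the methyl group, C9 the hydroxyl group, C6 the amino group, and C2 carries a hydrogen. C1 and C2 are the two carbons on either side of the ring nitrogen. In the product `C[C:1]12N[CH:2]1[C:6](N)=[C:9]2O` these two carbons are joined directly. C1-C2 forms, so the nitrogen, C1 and C2 now make a three-membered ring, and C1, C2, C6 and C9 make a four-membered ring fused to it. The only double bond drawn in the product lies between C6 and C9.

The forecaster reasoned that the step would throw away the special stabilisation of the flat heterocycle. It reasoned that two small rings would have to be paid for in the same step. To the forecaster these two costs should dominate the barrier. The forecaster thought the amino and hydroxyl groups would push electron density into the ring and weaken that stabilisation somewhat, so that the barrier should come out a little under that of the unsubstituted parent ring. The forecaster argued that a reaction so costly in energy should have a late transition state. It reasoned that the ring would already be puckered there and that the new bond should be close to its final length. From this the forecaster inferred a value for the C1-C2 distance at the transition state.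

Now to the computed path, geometry first. The saddle point is identified by a single imaginary frequency of 510i cm-1. The optimised structure there has a C1-C2 distance of 2.00 Å at the transition state, and the path ends with a C1-C2 distance of 1.48 Å at the product end of the path. On that separation, the blind forecast of 1.90 Å for C1-C2 at the transition state is 0.10 Å shorter than the calculated value and counts as a hit. Even so, the new bond is further from its final length there than the forecaster expected.

How far have the bonds come at that point? A word on definitions: bond orders are Wiberg bond orders in the IAO basis and charges are IAO charges, at B3LYP-D3(BJ)/def2-SVP. The new bond shows a bond order of 0.50 for C1-C2 at the transition state. Around the four-membered ring in the making, the calculation finds a bond order of 1.06 for C9-C1, a bond order of 1.55 for C9-C6 and a bond order of 1.00 for C6-C2. C1-C2 has made 45% of its change in bond order. Along the path the bonds change in one stage. As for where the saddle point sits on the path, the blind forecast that the transition state would be late does not hold: this is a central transition state.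

The two carbons that join also differ in charge. The path starts from C1 with a charge of 0.02 e at the reactant end of the path and C2 with a charge of -0.17 e. The saddle point has C1 with a charge of 0.20 e at the transition state and C2 with a charge of -0.31 e.

That leaves the energies, and the convention comes before them: what follows is electronic energy at ωB97M-V/def2-TZVP on geometries from B3LYP-D3(BJ)/def2-SVP in the gas phase wherever nothing else is named, with each barrier counted from the minimum at the reactant end of the path. The bicyclic product is reached with a 61.8 kcal/mol reaction energy in electronic energy between the minima at the two ends of the path at ωB97M-V/def2-TZVP//B3LYP-D3(BJ)/def2-SVP in the gas phase. The climb to the saddle point is a barrier in electronic energy above the minimum at the reactant end of the path at ωB97M-V/def2-TZVP//B3LYP-D3(BJ)/def2-SVP in the gas phase that comes to 92.9 kcal/mol. The blind forecast of 75.0 kcal/mol for the barrier in electronic energy above the minimum at the reactant end of the path at ωB97M-V/def2-TZVP//B3LYP-D3(BJ)/def2-SVP in the gas phase lies 17.9 kcal/mol under the calculated value.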